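In `C[C:9](O)([CH3:4])[C@@H:6](C)[O:5]O>>C[C@@:9](O)([O:5]O)[CH:6](C)[CH3:4]`, C9 bears a hydroxyl group, a methyl group and the methyl group C4, and its neighbour C6 bears one hydrogen, a methyl group and a hydroperoxy group bound through O5. In this step, as in every member of its class, a carbon-carbon bond forms, a carbon-oxygen bond forms, a carbon-carbon bond breaks and a carbon-oxygen bond breaks; the members are steps that start from one molecule, all from two public data sets and recomputed here. The sorting looks at the changing bonds and at which of them share an atom, at nothing beyond in the molecule; the members hold up to 10 non-hydrogen atoms. The reactant `C[C@@H:6]([O:5]O)[C:9](C)([CH3:4])O` is one open-chain, uncharged molecule of five carbons and three oxygens, and its drawn stereocentre is C6. At C9, the carbon with the hydroxyl group, C9-C4 breaks and C9-O5 forms; at C6, the carbon with the hydrogen, C6-O5 breaks and C6-C4 forms. At the saddle point the reacting atoms C4, C6, C9 and O5 form a ring of four atoms. The product `C[CH:6]([CH3:4])[C@:9](C)(O)[O:5]O` is an isomer of the reactant in which C9 bears a methyl group, the hydroxyl group, the hydroperoxy group and an isopropyl group, whose branching carbon is C6 with C4 as one of its two methyl groups. The stereocentre drawn in the product is C9, with four different groups; C6, with two methyl groups, is no stereocentre there. Gas phase, electronic energies, barriers from the minimum at the reactant end of the path; the geometries come from B3LYP-D3(BJ)/def2-SVP. Between B3LYP-D3(BJ)/def2-SVP and ωB97M-V/def2-TZVP this step's barrier moves by +2.0 kcal/mol: from 80.6 kcal/mol to 82.6 kcal/mol. In its class, 95 steps computed alike, the same change comes to +4.9 kcal/mol in the median and to between +1.5 kcal/mol and +8.1 kcal/mol in eight of ten: this step lies inside that span. Take the barrier at B3LYP-D3(BJ)/def2-SVP of a next step computed alike and add the median of its class; the barrier at ωB97M-V/def2-TZVP should lie within 3.4 kcal/mol of that: in the class itself that held for eight of ten or more of the steps. With nothing added this step's barrier at B3LYP-D3(BJ)/def2-SVP lies 2.0 kcal/mol from the one at ωB97M-V/def2-TZVP; the class's median brings it to 85.5 kcal/mol, which is 2.9 kcal/mol off: within the allowance; here the barrier at B3LYP-D3(BJ)/def2-SVP taken as it is lies nearer than the sum. This step is itself among the 95 steps counted.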